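Start with the drawing, `n1cnc2n(nc(Oc3[c:1]c(OC[CH:7]=[CH2:4])ccn3)c2c1N)C(C)(C)C>>[C@@H:7]1([CH2:4])[c:1]2c(Oc3nn(c4c3c(N)ncn4)C(C)(C)C)nccc2OC1`, and look at what sits on and next to the reacting atoms. C1 is the radical carbon of a pyridine ring. Which neighbours does it have? One ring neighbour carries the allyloxy group, and the other carries an oxygen that links to the fused ring system with its tert-butyl and amino groups. And the allyl group? Its oxygen is bonded to a methylene carbon, that carbon is bonded to C7, and C7 is double-bonded to the terminal carbon C4.

Now compare the two sides. C1 and C7 are unbonded in the reactant and bonded in the product, so C7-C1 is the new bond. C4-C7 becomes single, and the product has its radical carbon at C4, a methylene group on C7. The step is an attack of an aryl radical on an allyl group that makes a five-membered ring.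

What do you ask next? How long is the new bond at the transition state, and how far has C4-C7 stretched there? The computation returns C7-C1 at 2.31 Å in the transition state and C4-C7 at 1.35 Å at the saddle. Set those beside the two other pictures: C4-C7 at 1.32 Å in the path's first minimum, C4-C7 at 1.49 Å at the product end of the path and C7-C1 at 1.52 Å at the path's product end.

How high is the barrier, and where does the step come out? For the energies, the scale is gas-phase electronic energy, from the starting minimum. OrbMol v2 (a neural network potential) produced both energies and geometries. For this step you get a barrier of 2.6 kcal/mol. The whole step has a reaction energy that comes to -34.2 kcal/mol from start to end of the path. The barrier is that of one starting conformer. The potential aims to copy ωB97M-V with def2-TZVPD.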